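`C[CH:6](O)[CH2:3][NH:1]/[CH:9]=[CH:5]\N`

C6 carries a methyl group and a hydroxyl group and is bonded to the methylene carbon C3. C3 is bonded to the nitrogen N1, which carries one hydrogen and links to C9. C9 is joined by a double bond to C5, and C5 carries an amino group. The step as drawn is `C[CH:6](O)[CH2:3][NH:1]/[CH:9]=[CH:5]\N>>C[C@H:6](O)[C@H:5](N)/[CH:9]=[NH+:1]\[CH2-:3]`. C6-C5 forms and C6-C3 breaks, so C6 moves from C3 to C5. C9-C5 drops to a single bond and N1-C9 rises to a double bond. As drawn, N1 ends with a positive formal charge and C3 with a negative one.

What would one expect from these structures? The forecaster reasoned that nothing would weaken the saturated bond C6-C3. It expected the departure of C6 to be the costly event, so C6-C3 should change before C6-C5. It thought the charged product should lie far above the neutral reactant, so the transition state should be late. The forecaster expected one transition state on a single-stage path, with no intermediate. The forecaster expected the barrier to come from a strong carbon-carbon bond, a poorly stabilised carbanion and a high-lying product.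

Two conventions apply from here on: energies are given in electronic energy at B3LYP-D3(BJ)/def2-SVP in the gas phase, unless something else is named, and a barrier is counted from the minimum at the reactant end of the path, and the charges are IAO charges and the bond orders are of Wiberg's kind, in the IAO basis. How many stages does the path have? The blind forecast that the path would run in one stage holds: the path has a single stage.

Where along the path does the transition state lie? The transition state lies at 48% of the stretch of the path in which the bonds change. The blind forecast that the transition state would be late does not hold: judged by how far the bond changes have come, the transition state is central. Now the two bonds at C6: 49% into the stretch of the path in which the bonds change, the electronic energy at B3LYP-D3(BJ)/def2-SVP in the gas phase stands at 74.5 kcal/mol above the minimum at the reactant end of the path; C6-C5 is 2.37 Å long (bond order 0.36), C6-C3 is 2.54 Å long (0.35).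

Do C6-C3 and C6-C5 change together or one after the other? C6-C3 reaches half of its change at 40% of the stretch of the path in which the bonds change, and C6-C5 reaches half of its change at 57% of that stretch. At the transition state, C6-C5 is less advanced than C6-C3. On the sequence of the two bonds, the blind forecast that C6-C3 would change before C6-C5 along the path has the numbers leaning in its favour: they put C6-C3 ahead, though not by enough on every measure for a firm call.

How high is the climb to the transition state? The calculation gives a barrier in electronic energy above the minimum at the reactant end of the path at B3LYP-D3(BJ)/def2-SVP in the gas phase that comes to 74.6 kcal/mol. Beside it stands a barrier in electronic energy above the minimum at the reactant end of the path at ωB97M-V/def2-TZVP//B3LYP-D3(BJ)/def2-SVP in the gas phase that comes to 84.2 kcal/mol. The blind forecast of 58.0 kcal/mol for the barrier in electronic energy above the minimum at the reactant end of the path at B3LYP-D3(BJ)/def2-SVP in the gas phase was 16.6 kcal/mol too low.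

Past the transition state, what has become of C6-C5 and C6-C3? 96% into the stretch of the path in which the bonds change, the electronic energy at B3LYP-D3(BJ)/def2-SVP in the gas phase stands at 47.9 kcal/mol above the minimum at the reactant end of the path; C6-C5 is 1.76 Å long (bond order 0.85), C6-C3 is 2.92 Å long (0.03). At 96% of that stretch the path is not yet at its end: the energy there lies 20.8 kcal/mol above the minimum at the product end of the path. The calculation finds a 27.1 kcal/mol reaction energy in electronic energy between the minima at the two ends of the path at B3LYP-D3(BJ)/def2-SVP in the gas phase.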